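`CC[CH:5]=[N+:2]=[N-:4].COC(=O)C[C:7]#[CH:1]`

I look at the drawing and name what sits where. C5 bears an ethyl group and one hydrogen, and it is bonded to N2, which is bonded to N4. C7 bears a methylene group that leads to the methyl ester. C1 bears its hydrogen and nothing else. I write the step out: `CC[CH:5]=[N+:2]=[N-:4].COC(=O)C[C:7]#[CH:1]>>CC[C@@H:5]1[N:2]=[N:4][CH:1]=[C:7]1CC(=O)OC`. Two bonds form: C5-C7 and N4-C1. C5-N2 drops to a single bond, and C1-C7 drops from a triple to a double bond. The product ring holds five atoms.

As drawn, from left to right, this step is a 1,3-dipolar cycloaddition of a diazo compound to an alkyne.

What should I have in mind before any energy? The forecaster reasoned that the ester stood one methylene away from the triple bond and could not conjugate with it. It reasoned that the alkyne was unactivated, so the barrier should be somewhat higher than with an activated partner. The forecaster thought an unactivated alkyne would offer the highest occupied orbital of the dipole only a modest interaction. The reaction energy should be negative, since two pi bonds would be traded for two sigma bonds. The forecaster expected a further gain from closing the ring. It expected another gain from the dipole giving up its charge separation. It thought conjugation between the two ring double bonds would add to that gain.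

Now I need numbers, so I fix the terms. The setting, unless another is named: electronic energy, ωB97M-V/def2-TZVP//B3LYP-D3(BJ)/def2-SVP, the gas phase, with a barrier measured from the separated molecules.

I start with the bare saddle point. The calculation gives a 14.3 kcal/mol barrier at ωB97M-V/def2-TZVP//B3LYP-D3(BJ)/def2-SVP in the gas phase, in electronic energy, above the separated molecules. The blind forecast of 14.0 kcal/mol for the barrier in electronic energy above the separated molecules at ωB97M-V/def2-TZVP//B3LYP-D3(BJ)/def2-SVP in the gas phase lies 0.3 kcal/mol under the calculated value and counts as a hit.

I commit to that and move up the ladder of energies. With zero-point energy in, I write down a 15.9 kcal/mol barrier at ωB97M-V/def2-TZVP//B3LYP-D3(BJ)/def2-SVP in the gas phase, in electronic energy with zero-point energy, above the separated molecules. Enthalpy is the next rung, and there I note a 15.3 kcal/mol barrier at ωB97M-V/def2-TZVP//B3LYP-D3(BJ)/def2-SVP in the gas phase, in enthalpy, above the separated molecules. Going from electronic energy to enthalpy at B3LYP-D3(BJ)/def2-SVP in the gas phase moves the barrier, counted from the separated molecules, by 1.0 kcal/mol: the two values count as about the same.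

The harmonic treatment yields a 28.8 kcal/mol barrier at ωB97M-V/def2-TZVP//B3LYP-D3(BJ)/def2-SVP in the gas phase, in free energy (harmonic, 1 atm), above the separated molecules. Going from electronic energy to free energy (harmonic, 1 atm) at B3LYP-D3(BJ)/def2-SVP in the gas phase raises the barrier, counted from the separated molecules, by 14.5 kcal/mol. Now the low modes, which I treat separately. Here I get a 29.3 kcal/mol barrier at ωB97M-V/def2-TZVP//B3LYP-D3(BJ)/def2-SVP in the gas phase, in free energy (low modes after Grimme, 1 atm), above the separated molecules.

One choice remains. The standard state of a free energy for dissolved molecules is a fixed concentration of each species, in place of a fixed gas pressure. On that footing I read a 26.9 kcal/mol barrier at ωB97M-V/def2-TZVP//B3LYP-D3(BJ)/def2-SVP in the gas phase, in free energy (harmonic, 1 M), above the separated molecules. With the low modes treated the same way, I read a 27.4 kcal/mol barrier at ωB97M-V/def2-TZVP//B3LYP-D3(BJ)/def2-SVP in the gas phase, in free energy (low modes after Grimme, 1 M), above the separated molecules.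

Where does the step lead? The path ends with a reaction energy of -55.9 kcal/mol at ωB97M-V/def2-TZVP//B3LYP-D3(BJ)/def2-SVP in the gas phase, in electronic energy, between the minima at the two ends of the path. The geometry level has a reaction energy of -52.6 kcal/mol at B3LYP-D3(BJ)/def2-SVP in the gas phase, in electronic energy, between the minima at the two ends of the path. I also note a reaction energy of -61.4 kcal/mol at ωB97M-V/def2-TZVP//B3LYP-D3(BJ)/def2-SVP in the gas phase, in electronic energy, between the separate, relaxed molecules of the two sides. The blind forecast of -45.0 kcal/mol for the reaction energy in electronic energy between the separate, relaxed molecules of the two sides at ωB97M-V/def2-TZVP//B3LYP-D3(BJ)/def2-SVP in the gas phase lies 16.4 kcal/mol over the calculated value.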